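An ester group and two methylene carbons sit at the reacting atoms of `O=[C:9]1[CH2:1][CH:4]=[CH:2][CH2:6][O:7]1>>O=[C:9]=[O:7].[CH2:1]=[CH:4][CH:2]=[CH2:6]`. The step drawn here, read from left to right, is a retro-hetero-Diels-Alder loss of carbon dioxide from a 3,6-dihydro-2-pyranone to a diene. The reactant is a six-membered ring with one carbon-carbon double bond. C9 is the ester carbon: it carries the carbonyl oxygen, the ring oxygen O7 and the methylene carbon C1. O7 has the other methylene carbon, C6, as its second neighbour. C1 and C6 bear two hydrogens each. C1 is bonded to C4 and C6 to C2, the two alkene carbons, which carry one hydrogen each. The product side has two separate molecules: carbon dioxide, made of C9, O7 and the carbonyl oxygen, and butadiene, the open chain C1, C4, C2, C6. Two bonds break, C1-C9 and C6-O7. C1-C4 rises to a double bond, C2-C6 rises to a double bond, O7-C9 rises to a double bond, and C4-C2 drops to a single bond. Only the level of the energy changes: the geometries are those of B3LYP-D3(BJ)/def2-SVP; by reaction energy is meant the difference between the separate, relaxed molecules of the two sides; the energies are electronic, in the gas phase. This step's reaction energy is 1.4 kcal/mol at B3LYP-D3(BJ)/def2-SVP and -4.7 kcal/mol at B3LYP-D3(BJ)/def2-TZVP; the shift is -6.1 kcal/mol; so the reaction energy changes sign with the level. Over 492 counted steps of this class, shifts run from -7.1 kcal/mol to -5.9 kcal/mol in eight cases of ten, with a median of -6.4 kcal/mol; this step, one of those counted, lies inside that span. Given a further step of the class, take 6.4 kcal/mol off its reaction energy at B3LYP-D3(BJ)/def2-SVP to estimate the one at B3LYP-D3(BJ)/def2-TZVP, with a margin of 0.7 kcal/mol (how far the span above reaches from its median); that margin is on the change of level alone. Worked on this step, 1.4 kcal/mol less 6.4 kcal/mol makes -5.0 kcal/mol; at B3LYP-D3(BJ)/def2-TZVP the calculation gives -4.7 kcal/mol, 0.3 kcal/mol away, inside the margin.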